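In `C1[CH:9]=[CH:5][CH:1]=[CH:2]1.CC[CH:8]=[S:3]>>CC[C@@H:8]1[C@H:9]2C[C@H:2]([CH:1]=[CH:5]2)[S:3]1`, are C9-C8 and C2-S3 the bonds that have to be made, and what has to be broken?

As drawn, from left to right, this step is a hetero-Diels-Alder reaction of a diene with a thiocarbonyl compound.

C9-C8 forms and C2-S3 forms; these two new bonds join the two molecules. On the left stand cyclopentadiene, a five-membered carbon ring with the double bonds C9-C5 and C1-C2, and propanethial, with the double bond C8-S3 and an ethyl group and a hydrogen on C8. No bond is lost entirely: C8-S3 drops to a single bond, C9-C5 drops to a single bond, C1-C2 drops to a single bond, and C5-C1 rises to a double bond. On the right stands one bridged bicyclic thioether: the six-membered ring of C8, C9, C5, C1, C2 and S3, spanned by the methylene carbon that links C9 and C2. C9 and C2 each carry one hydrogen.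

Both levels are run on one set of geometries, from B3LYP-D3(BJ)/def2-SVP; the energies are electronic, in the gas phase; a reaction energy is the difference between the separate, relaxed molecules of the two sides. This step's reaction energy reads -21.5 kcal/mol at B3LYP/def2-SVP and -30.8 kcal/mol at B3LYP-D3(BJ)/def2-SVP; that is a shift of -9.3 kcal/mol. Over 160 counted steps of this class, the median shift is -11.5 kcal/mol and eight of ten fall between -14.2 kcal/mol and -7.9 kcal/mol; this step, one of those counted, lies inside that span. Given a further step of the class, its reaction energy at B3LYP/def2-SVP less 11.5 kcal/mol stands for the one at B3LYP-D3(BJ)/def2-SVP; 3.6 kcal/mol is the margin, as far as that span reaches from the median; such a margin covers the move from one level to the other and says nothing of the error left at the second. Applied to this step, the rule turns -21.5 kcal/mol into -33.0 kcal/mol (less 11.5 kcal/mol); at B3LYP-D3(BJ)/def2-SVP the calculation gives -30.8 kcal/mol, a gap of 2.2 kcal/mol, inside the margin; if the 11.5 kcal/mol is left out, the gap comes to 9.3 kcal/mol.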